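Student: When `NC(O)O` hands two hydrogen atoms to ethylene, what happens along the way, and how high is the climb?

Tutor: Start with what the drawings show. In `N[CH:6](O)[OH:8]`, the carbon C6 carries an amino group, two hydroxyl groups and the hydrogen H6. One of the hydroxyl oxygens is O8, and it bears H8. The partner, `[CH2:2]=[CH2:7]`, is ethylene, two methylene ends C2 and C7 with nothing else attached. The products are ethane, `[CH3:2][CH3:7]`, and `N[C:6](=[O:8])O`. Reading across the arrow, C7-H6 forms and C2-H8 forms, while H6-C6 breaks and H8-O8 breaks. C6-O8 rises to a double bond, and C7-C2 drops to a single bond. The atoms C6, H6, C7, C2, H8 and O8 make up a ring of six at the transition state.

Someone who sees only these drawings can already reason a good way. The forecaster reasoned that the amino group and the hydroxyl groups on C6 would support that carbon with their lone pairs once H6 leaves as a hydride. It thought that moving H8 as a proton to C2 at the outset would leave a cation-like centre at C7 with no support. The forecaster concluded that the move of H6 toward C7 should run ahead of the release of H8 from O8. Negative charge gathering at C2 was expected to be quenched by H8 afterwards. The forecaster pictured both transfers within a single passage, with no intermediate hidden between them. On the height, the forecaster argued that plain ethylene would be a reluctant acceptor, and that the lone-pair support of the emerging carbonyl group should keep the cost in check. It thought that bond breaking and bond making would be in balance at the top, which would put the transition state in the middle of the path.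

Now the computed path. Two conventions are needed: energies are given in electronic energy at B3LYP-D3(BJ)/def2-SVP in the gas phase, unless something else is named, and a barrier is counted from the complex of the two partners. Also, the charges are IAO charges and the bond orders are of Wiberg's kind, in the IAO basis.

Look at the two hydrogens on the reactant side of the path and ask how close each stands to its new carbon. 25% into the stretch of the path in which the bonds change, the electronic energy at B3LYP-D3(BJ)/def2-SVP in the gas phase stands at 20.0 kcal/mol above the complex of the two partners; C7-H6 is 1.67 Å long (bond order 0.12), C2-H8 is 1.74 Å long (0.10), H6-C6 is 1.11 Å long (0.81), H8-O8 is 0.98 Å long (0.76).

Where is the summit? The calculation places a barrier in electronic energy above the complex of the two partners at B3LYP-D3(BJ)/def2-SVP in the gas phase that comes to 31.1 kcal/mol. A second energy on the same geometry yields a barrier in electronic energy above the complex of the two partners at ωB97M-V/def2-TZVP//B3LYP-D3(BJ)/def2-SVP in the gas phase that comes to 39.4 kcal/mol. On the height, the blind forecast of 32.0 kcal/mol for the barrier in electronic energy above the complex of the two partners at B3LYP-D3(BJ)/def2-SVP in the gas phase was 0.9 kcal/mol too high, which counts as a hit.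

Beyond the summit, look again at the same four bonds, now asking which partner each hydrogen belongs to. 74% into the stretch of the path in which the bonds change, the electronic energy at B3LYP-D3(BJ)/def2-SVP in the gas phase stands at 3.1 kcal/mol above the complex of the two partners; C7-H6 is 1.12 Å long (bond order 0.83), C2-H8 is 1.10 Å long (0.82), H6-C6 is 1.62 Å long (0.13), H8-O8 is 1.54 Å long (0.12).

What about the two bonds that the donor gives up? In the calculation, along the path H6-C6 and H8-O8 change together. As for the sequence of hydride and proton, the blind forecast that C7-H6 would change before H8-O8 along the path stays open: the calculation does not settle it. The forecast that the path would run in one stage holds: along the path the bonds change in one stage. Concerning the place of the summit: the forecast that the transition state would be central holds: judged by how far the bond changes have come, the transition state is central.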